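Start with the groups on the reacting atoms, as this drawing gives them: `CC[C:8]1(CC)[N:2]=[N:3][CH2:6][S:7]1>>CC[C-:8](CC)[S+:7]=[CH2:6].[N:2]#[N:3]`. The step drawn here, read from left to right, is a loss of dinitrogen from a 2,5-dihydro-1,3,4-thiadiazole to a reactive thiocarbonyl ylide, which goes on to a thiirane in the Barton-Kellogg olefination. What does the reactant `CC[C:8]1(CC)[N:2]=[N:3][CH2:6][S:7]1` hold? It is a five-membered ring of C8, N2, N3, C6 and S7, with a double bond between N2 and N3. C8 carries two ethyl groups and is bonded to both N2 and S7, while C6 is a methylene carbon with two hydrogens, placed between N3 and S7. Which bonds must break? You can read two off the labels: C6-N3 and N2-C8, the two links from the nitrogen pair to the carbons. And what is new in the products? N2 and N3 leave as `N#N`, with a triple bond between them. The other product, `[CH2:6]=[S+:7][C-:8](CC)CC`, is open-chain: C6-S7 rises to a double bond, S7 bears a formal positive charge, and C8 bears a formal negative charge beside its two ethyl groups.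

The two barriers are taken from the reactant at its lowest located minimum; one level serves throughout, B3LYP-D3(BJ)/def2-SVP, for geometries and harmonic frequencies too; free energies are for an ideal gas at 1 atm, 298.15 K; in this class one molecule passes through the saddle point. From electronic to Gibbs free energy a barrier adds three changes: zero-point energy, thermal enthalpy, and entropy times minus the temperature. In electronic energy the barrier is 30.2 kcal/mol, in free energy 27.2 kcal/mol: this step's correction comes to -3.0 kcal/mol. One molecule keeps its translation and nearly all its rotation: the entropy term alone comes to -0.6 kcal/mol. The median of the corrections over 36 counted steps of this class is -2.4 kcal/mol; between -3.5 kcal/mol and -1.8 kcal/mol lie four of five; the step told here lies inside that range. The rule to carry over: electronic barrier less 2.4 kcal/mol gives the barrier in free energy, within 1.1 kcal/mol for at least four in five counted steps. For this step the median correction gives 27.8 kcal/mol, the computed barrier 27.2 kcal/mol: a gap of 0.6 kcal/mol, inside the margin.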